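`CC(=O)[N-:2]/[N+:5](C)=[N:9]/C.C[C:8]#[CH:6]`

Which bonds are made and which change their order among N2, N5, N9, C6 and C8 in `CC(=O)[N-:2]/[N+:5](C)=[N:9]/C.C[C:8]#[CH:6]>>CC(=O)[N:2]1[N:5](C)[N:9](C)[CH:6]=[C:8]1C`, and what barrier does the calculation give for this step?

The step drawn here, read from left to right, is a 1,3-dipolar cycloaddition of an azimine to an alkyne.

Two new bonds have to be made, N9-C6 and N2-C8, and no bond breaks as drawn. N9-N5 drops to a single bond, and the triple bond C6-C8 becomes a double bond. N5-N2 is drawn as a single bond on both sides.

The azimine `C/[N:9]=[N+:5](\C)[N-:2]C(C)=O` is an open chain of three nitrogen atoms, N2, N5 and N9. N2, at one end of the chain, carries the acetyl group and the formal negative charge. N5, in the middle, carries a methyl group and the formal positive charge, and it is joined to N9 by the double bond. N9, at the other end, carries a second methyl group. The alkyne `[CH:6]#[C:8]C` is propyne: C6 carries a hydrogen atom and C8 carries a methyl group.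

The two outer nitrogen atoms take up the alkyne: N9 bonds to the hydrogen-bearing C6, and N2 bonds to the methyl-bearing C8. At the saddle point the reacting atoms form a ring of five atoms.

The product `CC(=O)[N:2]1[C:8](C)=[CH:6][N:9](C)[N:5]1C` is a neutral five-membered ring of three adjacent nitrogen atoms and two carbon atoms, with no formal charges. In it N2 bears the acetyl group, N5 and N9 bear one methyl group each, C6 bears the hydrogen atom and C8 bears the methyl group of the alkyne.

Gas phase, electronic energies, barriers from the separated molecules; the geometries come from B3LYP-D3(BJ)/def2-SVP.

This step's barrier is 13.9 kcal/mol at B3LYP/def2-SVP and 5.6 kcal/mol at B3LYP-D3(BJ)/def2-SVP: it moves by -8.3 kcal/mol.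

That move has a median of -8.8 kcal/mol in its class (255 steps computed alike) and runs from -10.2 kcal/mol to -7.4 kcal/mol in eight of ten: this step lies inside that span.

Add the class's median to a barrier at B3LYP/def2-SVP: in eight of ten or more of these steps the sum lay within 1.4 kcal/mol of the barrier at B3LYP-D3(BJ)/def2-SVP; on a next step of the class allow for as much.

For this step too the sum came within the allowance: 5.1 kcal/mol, 0.5 kcal/mol from its barrier at B3LYP-D3(BJ)/def2-SVP.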